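The forecaster had the two drawn structures, the bonds that change, the level and the medium. It had no geometry of the saddle point and no energy. The starting material is `CO/C(N)=C(\N)C#N`, written with labels as `C[O:7]/[C:4](=[C:2](\N)C#N)[NH2:8]`. It is an alkene. One end, C4, carries the methoxy oxygen O7 and the amino nitrogen N8. The other end, C2, carries a second amino group and the cyano group. The product is `C[O:7][C:2](N)(C#N)[C-:4]=[NH2+:8]`. Read side by side, the drawings say that the methoxy group moves one carbon over: C4-O7 breaks and C2-O7 forms. As drawn, the product has a negative formal charge on C4 and a positive one on N8. C2, C4 and O7 are the only atoms that trade partners, so the reacting atoms close a ring of three at the transition state.

From the structures the forecaster pictured a bridged saddle point, and it expected O7 to be partly bound to both carbons there. The forecaster judged the charge-separated product to be much less stable than the conjugated reactant. It reasoned that giving up the conjugation and pulling charges apart with no medium around should cost a lot of energy. The forecaster concluded that the transition state should therefore look like the product, that is, late. The new carbon-oxygen bond was expected to be the closer contact of the two, and the old one was expected to be the more stretched. The forecaster thought oxygen a poor bridging group. It reasoned that C2 should be a reluctant acceptor since it bears an amino group, and it thought the cyano group would be the only help. The forecaster expected a very high barrier from all this.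

Now the calculated geometry, starting with the bond that is made. In the product minimum the calculation gives a C2-O7 distance of 1.42 Å at the product end of the path. At the saddle point the calculation finds a C2-O7 distance of 2.04 Å at the transition state. On this contact: the forecast of 1.82 Å for C2-O7 is 0.22 Å shorter than the calculated value.

The bond that is given up comes next. The calculation starts from a C4-O7 distance of 1.36 Å at the reactant end of the path. At the saddle point it gives a C4-O7 distance of 1.75 Å at the transition state. On this contact: the forecast of 2.00 Å for C4-O7 is 0.25 Å longer than the calculated value.

Distances are one way to ask how far the methoxy group has travelled, and bond orders are another. A word on terms: by bond order is meant the Wiberg bond order in the IAO basis, by charge the IAO charge. For the old bond the calculation gives a C4-O7 bond order of 0.55 at the transition state, and for the new one a C2-O7 bond order of 0.26. Counted as progress, C4-O7 has covered 49% of the way to its product bond order, while C2-O7 has covered 24% of the way to its product bond order. The calculation also says that on average the two forming and breaking bonds stand at 36% of their change in bond order. As for where the saddle point lies on the path, the blind forecast that the transition state would be late does not hold: the saddle point is early.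

The two neighbouring bonds can be asked about as well. The calculation gives a C4-C2 bond order of 1.13 at the transition state and a C4-N8 bond order of 1.31. The charges tell where the electrons sit while the oxygen is in transit. The calculation has C4 with a charge of 0.28 e at the reactant end of the path and C4 with a charge of -0.11 e at the transition state. For the other carbon it has C2 with a charge of -0.04 e at the reactant end of the path and C2 with a charge of 0.24 e at the transition state. The oxygen itself appears as O7 with a charge of -0.35 e at the reactant end of the path and O7 with a charge of -0.43 e at the transition state.

What remains is the cost. The convention for the energies: unless something else is named, an energy here is an electronic energy at B3LYP-D3(BJ)/def2-SVP in the gas phase, and a barrier is counted from the minimum at the reactant end of the path. For the step as a whole the calculation gives a reaction energy of 40.9 kcal/mol in electronic energy between the minima at the two ends of the path at B3LYP-D3(BJ)/def2-SVP in the gas phase. Two further functionals were applied to the same geometries. One of them yields an 80.6 kcal/mol barrier in electronic energy above the minimum at the reactant end of the path at M06-2X/def2-TZVP//B3LYP-D3(BJ)/def2-SVP in the gas phase. The other yields a 76.5 kcal/mol barrier in electronic energy above the minimum at the reactant end of the path at ωB97M-V/def2-TZVP//B3LYP-D3(BJ)/def2-SVP in the gas phase. With the method used for the geometries the calculation gives a 74.4 kcal/mol barrier in electronic energy above the minimum at the reactant end of the path at B3LYP-D3(BJ)/def2-SVP in the gas phase. On the height of the climb: the blind forecast of 58.0 kcal/mol for the barrier in electronic energy above the minimum at the reactant end of the path at B3LYP-D3(BJ)/def2-SVP in the gas phase lies 16.4 kcal/mol under the calculated value.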